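`CCC[C:3](=[O:9])[N:4](C)[SiH3:6]`

A propyl chain sits on C3 and a methyl group on N4 in the reaction as drawn, `CCC[C:3](=[O:9])[N:4](C)[SiH3:6]>>CCC/[C:3]([O:9][SiH3:6])=[N:4]\C`. The step drawn here, read from left to right, is a 1,3-shift of a silyl group from nitrogen to oxygen. The left-hand molecule, `CCC[C:3](=[O:9])[N:4](C)[SiH3:6]`, is an amide, in which O9 is a carbonyl oxygen bonded to C3 alone and N4 holds C3, the methyl group and Si6, a silicon atom with three hydrogens. The right-hand molecule, `CCC/[C:3](=[N:4]\C)[O:9][SiH3:6]`, is an isomer of it, a silyl imidate, in which O9 stands between C3 and Si6 and N4 holds C3 and the methyl group. O9, C3 and N4 make up the three-atom chain that links the two positions of Si6. On the product side the new bond is Si6-O9, and Si6-N4 is gone. N4-C3 rises to a double bond, and C3-O9 drops to a single bond. All energies are electronic energies in the gas phase; a reaction energy is the difference between the reactant and the product, each at its lowest located minimum; the geometries come from B3LYP-D3(BJ)/def2-SVP and stay the same at both levels. This step's reaction energy is 3.2 kcal/mol at M06-2X/def2-TZVP and 4.0 kcal/mol at ωB97M-V/def2-TZVP: a shift of +0.8 kcal/mol. Among the 198 steps counted for this class, the shift has a median of +0.9 kcal/mol, eight of ten from +0.5 kcal/mol to +1.4 kcal/mol; among those counted, this step lies inside that span. On a further step of the class, add 0.9 kcal/mol to its reaction energy at M06-2X/def2-TZVP to estimate the one at ωB97M-V/def2-TZVP, usually to within 0.5 kcal/mol, that span's farthest reach from its median; that margin is on the change of level alone. For this step the rule yields 3.2 kcal/mol plus 0.9 kcal/mol, that is 4.1 kcal/mol, against 4.0 kcal/mol at ωB97M-V/def2-TZVP, 0.1 kcal/mol away, inside the margin.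

How often such an estimate holds was counted on some computed cases of the class; for further cases it may hold less often.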